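`C=[C:8]([CH:2]=O)[C:7](C)(C)[OH:4]`

C2-O4 forms, C8-C2 breaks and C7-O4 breaks in this reaction: `C=[C:8]([CH:2]=O)[C:7](C)(C)[OH:4]>>C=[C:8]=[C:7](C)C.O=[CH:2][OH:4]`. A carbon-oxygen bond forms, a carbon-carbon bond breaks, a carbon-oxygen bond breaks and a carbon-carbon single bond becomes a double bond: this pattern the step shares with the other members of its class, steps that start from one molecule, all from two public data sets, all recomputed at one level. In the steps of one class the same bonds change and the same ones share an atom; the members have at most 10 non-hydrogen atoms. The reactant `C=[C:8]([CH:2]=O)[C:7](C)(C)[OH:4]` is one open-chain molecule, a tertiary alcohol that also carries an aldehyde, and as drawn it has no ring. C8 is the hub of the drawing: it holds a double bond to a terminal methylene carbon, a single bond to the formyl carbon C2 and a single bond to C7. C7 is a saturated carbon with four single bonds, to C8, to two methyl groups and to the hydroxyl oxygen O4. C2 bears one hydrogen and a doubly bonded oxygen. In the reactant, the path from O4 to C2 runs through C7 and C8. The hydroxyl oxygen O4 passes from C7 to C2, the formyl carbon comes off the skeleton, and C7-C8 rises to a double bond. At the saddle point the reacting atoms C2, O4, C7 and C8 form a ring of four atoms. The products are two molecules: `C=[C:8]=[C:7](C)C`, an allene in which C8 now bears two double bonds, one to C7 and one to the methylene carbon, and `O=[CH:2][OH:4]`, formic acid, in which C2 now bears O4 as a hydroxyl group. Both barriers count from the minimum at the reactant end of the path, at B3LYP-D3(BJ)/def2-SVP, with geometries and harmonic frequencies of that level, as an ideal gas at 298.15 K and 1 atm; in this class one molecule passes through the saddle point. A Gibbs free energy of activation adds to the electronic barrier the changes in zero-point energy, thermal enthalpy and, times minus the temperature, entropy. This step's barrier goes from 61.4 kcal/mol in electronic energy to 58.8 kcal/mol in free energy: by -2.6 kcal/mol. 325 steps counted for the class: a median correction of -2.8 kcal/mol, four in five between -4.6 kcal/mol and -1.5 kcal/mol; this step's correction lies inside that range. To estimate a further step of this class, take 2.8 kcal/mol off its electronic barrier and expect to be within 1.8 kcal/mol, as for at least four in five counted steps. For this step the median correction gives 58.6 kcal/mol, the computed barrier 58.8 kcal/mol: a gap of 0.2 kcal/mol, inside the margin.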